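`CCO[C:2]1=[C:7](F)[C:9](=[O:8])[C:6](=[O:4])[O:3]1>>CCO[C:2]([C:7](F)=[C:9]=[O:8])=[O:3].[C-:6]#[O+:4]`

`Fc1ccc([C:2]2=[C:7](F)[C:9](=[O:8])[C:6](=[O:4])[O:3]2)cc1>>[O+:4]#[C-:6].Fc1ccc([C:2](=[O:3])[C:7](F)=[C:9]=[O:8])cc1`

The two reactions shown share their class: either one, taken from left to right as drawn, is a loss of carbon monoxide from a furan-2,3-dione to an alpha-oxoketene.

The ethoxy member and the 4-fluorophenyl member share one core on the left-hand side: a five-membered ring of four carbons and one oxygen, holding two carbonyl groups on neighbouring atoms and a fluorine. Read around the ring, O3 joins C2 and C6, C2 is double-bonded to C7, C7 carries the fluorine, C9 is the ketone carbon with O8, and C6 is the lactone carbon with O4. On the right-hand side each reaction has two molecules: an open-chain alpha-oxoketene and carbon monoxide, made of C6 and O4. Two bonds are gone, O3-C6 and C6-C9, and with them the ring. No pair of atoms is newly joined; the change among the remaining bonds is in their drawn order. O3-C2 rises to a double bond, and C2 becomes a carbonyl carbon. C7-C2 drops to a single bond. C9-C7 rises to a double bond, which gives the ketene chain C7, C9, O8. C6-O4 rises to a triple bond. The one group that is changed sits on C2 on both sides: the ethoxy member has it joined through its oxygen, the 4-fluorophenyl member through a carbon of its benzene ring. C2 is itself an atom whose bonds change, and it stands one bond away from O3 and from C7. On the right-hand side the ethoxy member's C2 is an ester carbonyl carbon, the 4-fluorophenyl member's C2 a ketone carbon.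

A difference of 1.0 kcal/mol or less is too close to call; above that, the lower reaction energy is the more negative or less positive one; the four numbers rest on the structures optimised at B3LYP-D3(BJ)/def2-SVP, on which the harmonic frequencies are computed at the same level; only the kind of energy changes; level and medium stay B3LYP-D3(BJ)/def2-SVP and the gas phase; for both members the reaction energy is taken between the separate, relaxed molecules of the two sides, right-hand side less left-hand side; in the zero-point-corrected energy each molecule's electronic energy is raised by the zero-point energy of its harmonic vibrations.

The ethoxy member's reaction energy in electronic energy amounts to 15.9 kcal/mol, the 4-fluorophenyl member's to 31.2 kcal/mol, so that the ethoxy member lies 15.3 kcal/mol lower.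

The reaction energies in the zero-point-corrected energy are 12.1 kcal/mol (the ethoxy member) and 26.9 kcal/mol (the 4-fluorophenyl member): the ethoxy member is lower in reaction energy by 14.8 kcal/mol.

On paper, the 4-fluorophenyl member's reaction forwards and the ethoxy member's backwards add up to an exchange, whose energy is the 4-fluorophenyl member's reaction energy less the ethoxy member's.

The ethoxy member's reaction energy shifts by -3.8 kcal/mol between electronic energy and the zero-point-corrected energy; the 4-fluorophenyl member's shifts by -4.3 kcal/mol: the difference goes from +15.3 kcal/mol to +14.8 kcal/mol, a change of 0.5 kcal/mol.

For this class the count runs over 387 pairs, which draw on 281 reactions: one reaction energy shifts by 4.3 kcal/mol and a pair's difference by 0.1 kcal/mol (median sizes); in eight pairs out of ten the difference changes by 0.2 kcal/mol at most; for the 227 pairs that can be ranked in electronic energy, the ranking in the zero-point-corrected energy is the same in 222, reversed in none and too close to call in 5; the pairs counted for the class include this pair.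

On a further pair from this class, take the difference in the zero-point-corrected energy to be its value in electronic energy: within 0.2 kcal/mol of that value eight times out of ten; the ranking is kept in 222 of 227 ranked pairs; a difference changes by 0.1 kcal/mol in the median, a reaction energy on its own shifts by 4.3 kcal/mol: at least twice as much; the 0.2 kcal/mol reflects how the differences scatter, not how accurate the harmonic treatment is.

The rule, applied to this pair, misses by 0.5 kcal/mol, outside the 0.2 kcal/mol allowed; and the ethoxy member keeps the lower reaction energy from electronic energy to the zero-point-corrected energy.

How often such an estimate holds was counted on some computed cases of the class; for further cases it may hold less often.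

With the geometries unchanged, a better level, ωB97M-V/def2-TZVP, gives electronic reaction energies of +9.0 kcal/mol for the ethoxy member and +23.2 kcal/mol for the 4-fluorophenyl member.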